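What sits on the reacting atoms? The step is drawn as `C[CH2:8][OH:6].COC(=O)C[N:5]=[C:3](C)C>>C[CH:8]=[O:6].COC(=O)C[NH:5][CH:3](C)C`. C8 carries a methyl group, the oxygen O6 and the hydrogen H8, and O6 carries H6. C3 carries two methyl groups and is doubly bonded to N5. N5 carries a methylene group, and that methylene bears the methyl ester. What must change? H8-C8 breaks and H8-C3 forms, while O6-H6 breaks and H6-N5 forms. C8-O6 rises to a double bond and C3-N5 drops to a single bond. As drawn, from left to right, this step is an uncatalysed transfer of two hydrogens from an alcohol to an imine.

What should such a step cost, judged from the structures alone? The forecaster reasoned that H8-C8 and O6-H6 would have to stretch at the same time. It reasoned that the two methyl groups on C3 would raise the barrier further. The overall balance was pictured by the forecaster as two parts. Taking ethanol to acetaldehyde should cost energy, and hydrogenating the imine to the amine should release somewhat more. The reaction should therefore release energy overall.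

What has to be known next is the height itself. The level is ωB97M-V/def2-TZVP//B3LYP-D3(BJ)/def2-SVP in the gas phase, the energies are given in electronic energy and a barrier is counted from the separated molecules, unless something else is named. The calculation finds a 28.3 kcal/mol barrier above the separated molecules, in electronic energy at ωB97M-V/def2-TZVP//B3LYP-D3(BJ)/def2-SVP in the gas phase. The blind forecast of 37.0 kcal/mol for the barrier in electronic energy above the separated molecules at ωB97M-V/def2-TZVP//B3LYP-D3(BJ)/def2-SVP in the gas phase came out 8.7 kcal/mol too high.

Is that the one number to quote? The same saddle point can be counted in other kinds of energy. Next along the ladder stands a 27.6 kcal/mol barrier above the separated molecules, in electronic energy with zero-point energy at ωB97M-V/def2-TZVP//B3LYP-D3(BJ)/def2-SVP in the gas phase. Then comes a 26.5 kcal/mol barrier above the separated molecules, in enthalpy at ωB97M-V/def2-TZVP//B3LYP-D3(BJ)/def2-SVP in the gas phase. The free energy of activation is the free energy of the saddle point minus that of the separated molecules, the quantity that rate theory turns into a rate constant. Here that quantity comes to a 41.7 kcal/mol barrier above the separated molecules, in free energy (harmonic, 1 atm) at ωB97M-V/def2-TZVP//B3LYP-D3(BJ)/def2-SVP in the gas phase. Does the handling of the soft vibrations matter? Another treatment brings a 41.5 kcal/mol barrier above the separated molecules, in free energy (low modes after Grimme, 1 atm) at ωB97M-V/def2-TZVP//B3LYP-D3(BJ)/def2-SVP in the gas phase. And which standard state applies? The other choice brings a 39.8 kcal/mol barrier above the separated molecules, in free energy (harmonic, 1 M) at ωB97M-V/def2-TZVP//B3LYP-D3(BJ)/def2-SVP in the gas phase. Both choices at once bring a 39.6 kcal/mol barrier above the separated molecules, in free energy (low modes after Grimme, 1 M) at ωB97M-V/def2-TZVP//B3LYP-D3(BJ)/def2-SVP in the gas phase.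

Does the method matter as well, with the structures held fixed? On the geometries optimised at B3LYP-D3(BJ)/def2-SVP, the saddle point's and those of the minima on both sides, the barrier in electronic energy above the separated molecules in the gas phase comes to 15.4 kcal/mol at B3LYP-D3(BJ)/def2-SVP, 28.7 kcal/mol at M06-2X/def2-TZVP, 20.1 kcal/mol at ωB97X-D/def2-SVP, 26.7 kcal/mol at ωB97X-D/def2-TZVP and 28.3 kcal/mol at ωB97M-V/def2-TZVP. What does each method do against the one that made the geometries? To begin with, in electronic energy in the gas phase, the change from B3LYP-D3(BJ)/def2-SVP to ωB97X-D/def2-SVP//B3LYP-D3(BJ)/def2-SVP raises the barrier, counted from the separated molecules, by 4.7 kcal/mol. Next, in electronic energy in the gas phase, the change from B3LYP-D3(BJ)/def2-SVP to ωB97X-D/def2-TZVP//B3LYP-D3(BJ)/def2-SVP raises the barrier, counted from the separated molecules, by 11.3 kcal/mol. Then, in electronic energy in the gas phase, the change from B3LYP-D3(BJ)/def2-SVP to M06-2X/def2-TZVP//B3LYP-D3(BJ)/def2-SVP raises the barrier, counted from the separated molecules, by 13.3 kcal/mol.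

One question on the barrier remains: what does a continuum around the molecules do? The barrier, counted from the separated molecules, rises by 1.7 kcal/mol on the way from the gas phase into a conductor-like polarizable continuum model of toluene, at B3LYP-D3(BJ)/def2-SVP, in electronic energy, and the barrier, counted from the separated molecules, rises by 1.9 kcal/mol on the way from the gas phase into the SMD (solvation model based on density) continuum model of toluene, at B3LYP-D3(BJ)/def2-SVP, in electronic energy. The other solvent comes next. The barrier, counted from the separated molecules, rises by 3.0 kcal/mol on the way from the gas phase into a conductor-like polarizable continuum model of acetonitrile, at B3LYP-D3(BJ)/def2-SVP, in electronic energy, and the barrier, counted from the separated molecules, rises by 3.1 kcal/mol on the way from the gas phase into the SMD (solvation model based on density) continuum model of acetonitrile, at B3LYP-D3(BJ)/def2-SVP, in electronic energy.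

Where does the step lead? The path ends on a 0.0 kcal/mol reaction energy between the minima at the two ends of the path, in electronic energy at ωB97M-V/def2-TZVP//B3LYP-D3(BJ)/def2-SVP in the gas phase. The geometry's own method gives a 0.4 kcal/mol reaction energy between the minima at the two ends of the path, in electronic energy at B3LYP-D3(BJ)/def2-SVP in the gas phase. The products show a -5.9 kcal/mol reaction energy between the separate, relaxed molecules of the two sides, in electronic energy at ωB97M-V/def2-TZVP//B3LYP-D3(BJ)/def2-SVP in the gas phase. The blind forecast of -5.0 kcal/mol for the reaction energy in electronic energy between the separate, relaxed molecules of the two sides at ωB97M-V/def2-TZVP//B3LYP-D3(BJ)/def2-SVP in the gas phase came out 0.9 kcal/mol too high, which counts as a hit.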